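`C[Si:6](C)(C)[O:9]/[CH:5]=[CH:1]\[C:7](C(F)(F)F)=[O:2]`

Notes for myself on one saddle point and several levels.

Si6 carries three methyl groups and sits on O9. O9 is bonded to C5, a carbon with one hydrogen, and C5 is double-bonded to C1, which also has one hydrogen. C1 is joined to C7, and C7 carries the trifluoromethyl group and a double bond to O2. So the chain runs O9, C5, C1, C7, O2, with an oxygen at each end: one holds the silyl group, the other holds nothing else but its double bond to carbon.

The reaction as drawn is `C[Si:6](C)(C)[O:9]/[CH:5]=[CH:1]\[C:7](C(F)(F)F)=[O:2]>>C[Si:6](C)(C)[O:2]/[C:7](C(F)(F)F)=[CH:1]\[CH:5]=[O:9]`.

Across the arrow, Si6 ends up on O2, and O9 is now the double-bonded oxygen on C5. One bond forms and one breaks: O2-Si6 forms, O9-Si6 breaks. Along the chain, C7-C1 rises to a double bond and C5-O9 rises to a double bond, while O2-C7 drops to a single bond and C1-C5 drops to a single bond. The trifluoromethyl group stays on C7 and the three methyl groups stay on Si6. On the left this group stands at the carbonyl end of the chain; on the right it stands on the carbon that holds the silyl oxygen.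

The step drawn here, read from left to right, is a 1,5-shift of a silyl group between the two oxygens of a silyl enol ether of a 1,3-dicarbonyl compound.

How high is the barrier for Si6 to pass from O9 to O2? How far apart do different levels put that barrier? And what energy separates the two ends of the path?

The saddle point and the minima on both sides were optimised at B3LYP-D3(BJ)/def2-SVP in the gas phase. Three other levels enter as single points on those structures. Barriers are counted from the minimum at the reactant end of the path; unless something else is named they are given in electronic energy, in the gas phase, at B3LYP-D3(BJ)/def2-SVP.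

Shifts come first. With the functional kept and the basis set changed, set against B3LYP-D3(BJ)/def2-SVP, B3LYP-D3(BJ)/def2-TZVP//B3LYP-D3(BJ)/def2-SVP raises the barrier, counted from the minimum at the reactant end of the path, by 1.7 kcal/mol, both in electronic energy in the gas phase. With functional and basis set both changed, set against B3LYP-D3(BJ)/def2-SVP, M06-2X/6-311+G(d,p)//B3LYP-D3(BJ)/def2-SVP raises the barrier, counted from the minimum at the reactant end of the path, by 1.8 kcal/mol, both in electronic energy in the gas phase. With the basis set kept and the functional changed, set against B3LYP-D3(BJ)/def2-SVP, ωB97X-D/def2-SVP//B3LYP-D3(BJ)/def2-SVP moves the barrier, counted from the minimum at the reactant end of the path, by 0.4 kcal/mol, which counts as about the same, both in electronic energy in the gas phase.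

For the heights themselves, with the saddle point and the minima on both sides kept as optimised at B3LYP-D3(BJ)/def2-SVP, the barrier in electronic energy above the minimum at the reactant end of the path in the gas phase comes to 12.8 kcal/mol at B3LYP-D3(BJ)/def2-SVP, 14.5 kcal/mol at B3LYP-D3(BJ)/def2-TZVP, 14.6 kcal/mol at M06-2X/6-311+G(d,p) and 13.2 kcal/mol at ωB97X-D/def2-SVP.

Now the two ends of the path, in the same order. The step as drawn comes with a -1.0 kcal/mol reaction energy in electronic energy between the minima at the two ends of the path at B3LYP-D3(BJ)/def2-SVP in the gas phase. Next comes a -0.3 kcal/mol reaction energy in electronic energy between the minima at the two ends of the path at B3LYP-D3(BJ)/def2-TZVP//B3LYP-D3(BJ)/def2-SVP in the gas phase. Third stands a -1.1 kcal/mol reaction energy in electronic energy between the minima at the two ends of the path at M06-2X/6-311+G(d,p)//B3LYP-D3(BJ)/def2-SVP in the gas phase. The last entry is a -1.3 kcal/mol reaction energy in electronic energy between the minima at the two ends of the path at ωB97X-D/def2-SVP//B3LYP-D3(BJ)/def2-SVP in the gas phase.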